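`COC[C:6](=[O:7])[CH2:9][SiH3:2]`

The question: how high is the barrier of the step below at each level of theory applied to one set of optimised geometries, and how far does each level lie from the level of those geometries?

The silyl group, with its silicon Si2, is bonded to the methylene carbon C9 in `COC[C:6](=[O:7])[CH2:9][SiH3:2]>>COC[C:6]([O:7][SiH3:2])=[CH2:9]`. C9 is bonded to the carbonyl carbon C6, which holds O7 by a double bond and carries a methoxymethyl group on its other side. In the product, Si2 is bonded to O7, and C9 is a terminal methylene end. So Si2-O7 forms and Si2-C9 breaks in the same step, while C9-C6 rises to a double bond and C6-O7 drops to a single bond. As drawn, from left to right, this step is a 1,3-shift of a silyl group from carbon to oxygen.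

The saddle point and the minima on both sides were optimised at B3LYP-D3(BJ)/def2-SVP, and every other level is a single point on those geometries. Three questions are open. How high is the barrier at each level? What reaction energy does each level give? Which way, and by how much, does each single point shift the barrier?

What follows is electronic energy at B3LYP-D3(BJ)/def2-SVP in the gas phase, with each barrier counted from the reactant at its lowest located minimum, wherever nothing else is named. The geometry's own level serves as the reference, with a barrier of 32.7 kcal/mol above the reactant at its lowest located minimum, in electronic energy at B3LYP-D3(BJ)/def2-SVP in the gas phase. The first single point gives a barrier of 33.4 kcal/mol above the reactant at its lowest located minimum, in electronic energy at M06-2X/6-311+G(d,p)//B3LYP-D3(BJ)/def2-SVP in the gas phase. Keeping the name of that method and changing the basis set, the second single point comes to a barrier of 29.5 kcal/mol above the reactant at its lowest located minimum, in electronic energy at M06-2X/def2-TZVP//B3LYP-D3(BJ)/def2-SVP in the gas phase. The third single point, which keeps that basis set under another name of method, has a barrier of 31.5 kcal/mol above the reactant at its lowest located minimum, in electronic energy at ωB97X-D/def2-TZVP//B3LYP-D3(BJ)/def2-SVP in the gas phase.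

Now the product `C=C(COC)O[SiH3]` is set against the reactant, and the calculation yields a -6.5 kcal/mol reaction energy between the reactant and the product, each at its lowest located minimum, in electronic energy at B3LYP-D3(BJ)/def2-SVP in the gas phase. The first single point has a -7.1 kcal/mol reaction energy between the reactant and the product, each at its lowest located minimum, in electronic energy at M06-2X/6-311+G(d,p)//B3LYP-D3(BJ)/def2-SVP in the gas phase. The second has a -11.6 kcal/mol reaction energy between the reactant and the product, each at its lowest located minimum, in electronic energy at M06-2X/def2-TZVP//B3LYP-D3(BJ)/def2-SVP in the gas phase. The third has a -6.0 kcal/mol reaction energy between the reactant and the product, each at its lowest located minimum, in electronic energy at ωB97X-D/def2-TZVP//B3LYP-D3(BJ)/def2-SVP in the gas phase.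

There remain the shifts of the barrier, taken in the same order. For the first single point, set against B3LYP-D3(BJ)/def2-SVP, M06-2X/6-311+G(d,p)//B3LYP-D3(BJ)/def2-SVP moves the barrier, counted from the reactant at its lowest located minimum, by 0.7 kcal/mol: the two values count as about the same; both barriers are in electronic energy in the gas phase. For the second, set against B3LYP-D3(BJ)/def2-SVP, M06-2X/def2-TZVP//B3LYP-D3(BJ)/def2-SVP lowers the barrier, counted from the reactant at its lowest located minimum, by 3.2 kcal/mol; both barriers are in electronic energy in the gas phase. For the third, set against B3LYP-D3(BJ)/def2-SVP, ωB97X-D/def2-TZVP//B3LYP-D3(BJ)/def2-SVP lowers the barrier, counted from the reactant at its lowest located minimum, by 1.2 kcal/mol; both barriers are in electronic energy in the gas phase.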